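`C/[N+:6]([CH2-:3])=[CH:9]\C#N.C[CH:7]=[CH2:2]>>C[N:6]1[CH2:3][CH2:2][C@H:7](C)[C@H:9]1C#N`

`C/[N+:6]([CH2-:3])=[CH:9]\C#N.COC(=O)[CH:7]=[CH2:2]>>COC(=O)[C@H:7]1[C@H:9](C#N)[N:6](C)[CH2:3][CH2:2]1`

The two reactions shown share their class: either one, taken from left to right as drawn, is a 1,3-dipolar cycloaddition of an azomethine ylide to an alkene.

Both the methyl member and the methoxycarbonyl member start from one azomethine ylide: N6 bears a methyl group and stands between the methylene end C3 and C9, which carries a cyano group. N6 holds the positive formal charge and C3 the negative one. The second molecule on the left-hand side of each reaction is an alkene with one substituent, its terminal methylene carbon C2 double-bonded to C7. The right-hand side of each reaction is a single molecule, a saturated five-membered ring of N6, C3, C2, C7 and C9. Two new bonds stand in it: C9-C7 and C3-C2 form. C7-C2 drops to a single bond, and the double bond at N6 and both formal charges are gone. The one group changed is the group on C7: a methyl group in the methyl member, a methoxycarbonyl group in the methoxycarbonyl member. On both sides of each reaction it sits on C7, an atom whose bonds change, and on the right-hand side it is a substituent of the ring, with C7 bonded to C9, the atom with the cyano group.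

Two reaction energies within 1.0 kcal/mol of each other are too close to call; otherwise the more negative one is named as the lower; right-hand side less left-hand side, taken between the separate, relaxed molecules of the two sides: that is either member's reaction energy; only the medium changes; the reaction energies stay electronic and at B3LYP-D3(BJ)/def2-SVP; the same structures, those optimised in the gas phase, are used in both media.

In the gas phase the reaction energy of the methyl member is -57.7 kcal/mol and that of the methoxycarbonyl member -56.8 kcal/mol; with a difference of 0.9 kcal/mol no lower member is named.

In a conductor-like polarizable continuum model of acetonitrile the methyl member shows a reaction energy of -52.8 kcal/mol, the methoxycarbonyl member one of -51.5 kcal/mol; the methyl member's reaction energy is the lower of the two, by 1.3 kcal/mol.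

Run the methoxycarbonyl member's reaction forwards and the methyl member's backwards, on paper: the energy of that exchange is the methoxycarbonyl member's reaction energy less the methyl member's.

From the gas phase to the conductor-like model of acetonitrile, +4.9 kcal/mol is the shift of the methyl member's reaction energy and +5.3 kcal/mol that of the methoxycarbonyl member's; the difference was +0.9 kcal/mol and becomes +1.3 kcal/mol: a change of 0.4 kcal/mol.

For 381 pairs from 354 reactions of the class, the median shift of a reaction energy is 4.3 kcal/mol in size, the median change of a difference 0.5 kcal/mol; eight in ten differences change by 1.0 kcal/mol or less; a lower member can be named in the gas phase in 298 pairs: in the conductor-like model of acetonitrile the same member is lower in 280, the other in none, and the call is too close in 18; this pair was itself counted.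

If the pair is a new one of this class, no correction is applied: the difference in the gas phase is taken over in the conductor-like model of acetonitrile, and eight times out of ten that misses by 1.0 kcal/mol or less; in 280 of the 298 ranked pairs the lower member stays the same; one reaction energy alone shifts by 4.3 kcal/mol in the median, at least double the 0.5 kcal/mol of a difference; whether the continuum model is right in itself, these counts do not say.

Carried over unchanged, this pair's difference would be off by 0.4 kcal/mol, within the 1.0 kcal/mol allowed; in the gas phase no lower member can be named, while in the conductor-like model of acetonitrile the methyl member lies lower.

How often such an estimate holds was counted on some computed cases of the class; for further cases it may hold less often.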